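`CC(C)(C)/[CH:9]=[N+:6](/C)[O-:1].[CH2:3]=[CH2:7]>>CC(C)(C)[C@@H:9]1[N:6](C)[O:1][CH2:7][CH2:3]1`

`C/[N+:6]([O-:1])=[CH:9]/c1ccc(F)cc1.[CH2:3]=[CH2:7]>>C[N:6]1[O:1][CH2:7][CH2:3][C@H:9]1c1ccc(F)cc1`

One class holds both reactions shown: taken from left to right as drawn, either one is a 1,3-dipolar cycloaddition of a nitrone to an alkene.

Shared by the tert-butyl member and the 4-fluorophenyl member: the left-hand side holds the alkene, with methylene ends C3 and C7, and a nitrone with a methyl group on N6, O1 bonded to N6, and a double bond between N6 and C9. The nitrone carries the formal charges, plus on N6 and minus on O1. The right-hand side is one neutral molecule, a five-membered ring running N6, O1, C7, C3, C9 and back to N6. Two bonds form: C9-C3 and O1-C7. C9-N6 drops to a single bond, and so does C3-C7. The formal charges are gone on the right.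

The one changed group stands on C9. The tert-butyl member has a tert-butyl group there, attached through its quaternary carbon. The 4-fluorophenyl member has a 4-fluorophenyl group there, attached through a ring carbon, with fluorine on the position opposite that carbon. On the left, the group sits directly on the carbon of the double bond to N6. On the right, it sits directly on ring atom C9, now bonded to both N6 and C3. So on each side the group is on an atom whose bonds change, and the fluorine is further off.

Lower means more negative or less positive, and a lower member is named only where the two differ by more than 1.0 kcal/mol; reactants and products keep their gas-phase structures, and the solvent model is applied to these in a single-point calculation; only the medium changes; the reaction energies stay electronic and at B3LYP-D3(BJ)/def2-SVP; both reaction energies are defined alike: the difference between the separate, relaxed molecules of the two sides, with the left-hand side subtracted.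

In the gas phase the reaction energy of the tert-butyl member is -29.9 kcal/mol and that of the 4-fluorophenyl member -26.0 kcal/mol: a difference of 3.9 kcal/mol, and the tert-butyl member lies lower.

For the reaction energy in a conductor-like polarizable continuum model of toluene the calculation returns -28.2 kcal/mol for the tert-butyl member and -24.1 kcal/mol for the 4-fluorophenyl member; the two differ by 4.1 kcal/mol, with the tert-butyl member the lower.

The difference, the 4-fluorophenyl member's reaction energy less the tert-butyl member's, is what a formal exchange would cost or give: the 4-fluorophenyl member's reaction forwards together with the tert-butyl member's backwards.

Putting the conductor-like model of toluene in place of the gas phase shifts the tert-butyl member's reaction energy by +1.7 kcal/mol and the 4-fluorophenyl member's by +1.9 kcal/mol; that takes the difference from +3.9 kcal/mol to +4.1 kcal/mol: a change of 0.2 kcal/mol.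

From 654 reactions of this class 542 pairs were formed and counted: the median sizes are 2.2 kcal/mol for the shift of a reaction energy and 0.4 kcal/mol for the change of a difference; in eight pairs out of ten the change stays at 0.8 kcal/mol or less; 389 pairs can be ranked in the gas phase, and in the conductor-like model of toluene the ranking is unchanged in 359, reversed in none and lost, as too close, in 30; this pair is one of the pairs counted for the class.

Looking ahead to the next pair of this class, the difference in the conductor-like model of toluene can be put equal to the one in the gas phase, a rule that is off by 0.8 kcal/mol or less eight times out of ten; of the 389 ranked pairs the ranking survives in 359; one reaction energy alone shifts by 2.2 kcal/mol in the median, at least double the 0.4 kcal/mol of a difference; whether the continuum model is right in itself, these counts do not say.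

This pair: a change of 0.2 kcal/mol in the difference, within the 0.8 kcal/mol that covers eight pairs in ten; the tert-butyl member stays the lower member, in the gas phase and in the conductor-like model of toluene.

How often such an estimate holds was counted on some computed cases of the class; for further cases it may hold less often.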